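`C=[C:4](C)[CH:5](C[C:7](O)=[O:8])[NH2:2]`

Six atoms make up the ring in which the bonds change at the saddle point: N2, H2, O8, C7, C4 and C5. The starting amino acid is `C=[C:4](C)[CH:5](C[C:7](O)=[O:8])[NH2:2]`. Here C5 carries the amino group N2 with its hydrogen H2, and it also carries the isopropenyl carbon C4. One methylene group away sits the acid carbon C7 with its carbonyl oxygen O8.

Going round the ring, the changes read like this. The N2-H2 bond breaks and the hydrogen goes to the carbonyl oxygen, where O8-H2 forms. The isopropenyl group changes its seat: C5-C4 breaks and C7-C4 forms. C5-N2 rises to a double bond, and C7-O8 drops to a single bond. What comes out is `[H]/[N:2]=[CH:5]/C[C:7](O)([OH:8])[C:4](=C)C`, an imine whose former acid carbon now holds two hydroxyl groups and the isopropenyl group.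

The saddle point and the minima on both sides of it were optimised at B3LYP-D3(BJ)/def2-SVP in the gas phase; every other level named below is a single point on those structures. How high is the barrier of this step, and by how much does the number differ from one level to the next?

A word on bookkeeping comes before any energy: unless something else is named, an energy here is an electronic energy at B3LYP-D3(BJ)/def2-SVP in the gas phase, and a barrier is counted from the minimum at the reactant end of the path.

The shifts come before the barriers. Taking the dispersion term by itself, at B3LYP-D3(BJ)/def2-SVP, in electronic energy, the D3(BJ) dispersion term lowers the barrier, counted from the minimum at the reactant end of the path, by 1.1 kcal/mol. Next in line is the first of the two levels with the triple-zeta basis: set against B3LYP-D3(BJ)/def2-SVP, M06-2X/def2-TZVP//B3LYP-D3(BJ)/def2-SVP raises the barrier, counted from the minimum at the reactant end of the path, by 4.5 kcal/mol, both in electronic energy in the gas phase. For the second of them, set against B3LYP-D3(BJ)/def2-SVP, ωB97M-V/def2-TZVP//B3LYP-D3(BJ)/def2-SVP raises the barrier, counted from the minimum at the reactant end of the path, by 4.3 kcal/mol, both in electronic energy in the gas phase.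

Now the barriers themselves: with the saddle point and the minima on both sides kept as optimised at B3LYP-D3(BJ)/def2-SVP, the barrier in electronic energy above the minimum at the reactant end of the path in the gas phase comes to 71.3 kcal/mol at B3LYP-D3(BJ)/def2-SVP, 72.3 kcal/mol at B3LYP/def2-SVP, 75.7 kcal/mol at M06-2X/def2-TZVP and 75.5 kcal/mol at ωB97M-V/def2-TZVP.

What about the energy of the product end relative to the reactant end? The geometry's own level yields a reaction energy of 22.6 kcal/mol in electronic energy between the minima at the two ends of the path at B3LYP-D3(BJ)/def2-SVP in the gas phase. With the dispersion term left out, the step has a reaction energy of 22.5 kcal/mol in electronic energy between the minima at the two ends of the path at B3LYP/def2-SVP//B3LYP-D3(BJ)/def2-SVP in the gas phase. The third level assigns it a reaction energy of 21.1 kcal/mol in electronic energy between the minima at the two ends of the path at M06-2X/def2-TZVP//B3LYP-D3(BJ)/def2-SVP in the gas phase. The fourth comes to a reaction energy of 21.9 kcal/mol in electronic energy between the minima at the two ends of the path at ωB97M-V/def2-TZVP//B3LYP-D3(BJ)/def2-SVP in the gas phase.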